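Which bonds does this step have to make and break: `CC(=O)[C:4]#[N+:1][N-:8]C.C1CC1[N:5]=[CH2:6]>>CC(=O)[C:4]1=[N:1][N:8](C)[CH2:6][N:5]1C1CC1`?

The step drawn here, read from left to right, is a 1,3-dipolar cycloaddition of a nitrile imine to an imine.

Two bonds have to be made, C4-N5 and N8-C6, and no pair of atoms bonded on the left stands apart on the right. Take the molecules in turn. On the left, `C[N-:8][N+:1]#[C:4]C(C)=O` offers a chain of three reacting atoms, C4, N1 and N8: C4 is triple-bonded to N1, N1 carries a formal positive charge, and N8 carries a formal negative charge. An acetyl group sits on C4 and a methyl group on N8. Its partner, `[CH2:6]=[N:5]C1CC1`, is the imine: N5 is double-bonded to C6, C6 is a methylene end with two hydrogens, and N5 bears a cyclopropyl group, a ring of three carbons. On the right stands one molecule, `CC(=O)[C:4]1=[N:1][N:8](C)[CH2:6][N:5]1C1CC1`, with a new ring of five atoms: C4, N1, N8, C6 and N5. In it, N5-C6 drops to a single bond. C4-N1 is drawn there as a double bond, where the left side has a triple bond. The product carries no formal charges. N5 has three neighbours: C4, C6 and the cyclopropyl carbon. N8 has N1, C6 and the methyl carbon. C6 is the one ring atom that carries hydrogens.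

The two levels differ in how the energy is computed, not in the structures: the geometries are those of B3LYP-D3(BJ)/def2-SVP; each reaction energy is taken between the separate, relaxed molecules of the two sides; the comparison is of electronic energies in the gas phase.

At M06-2X/def2-TZVP this step's reaction energy is -61.6 kcal/mol; at ωB97M-V/def2-TZVP it is -64.9 kcal/mol: a shift of -3.3 kcal/mol.

Over 49 counted steps of this class, shifts run from -3.2 kcal/mol to -1.9 kcal/mol in eight cases of ten, with a median of -2.6 kcal/mol; among those counted, this step lies under that span.

With a further step of this class in hand, the reaction energy at ωB97M-V/def2-TZVP is estimated as the one at M06-2X/def2-TZVP less 2.6 kcal/mol; 0.7 kcal/mol is the margin, as far as that span reaches from the median; the margin is on the shift between the two levels alone, not on how accurate either level is.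

Applied to this step, the rule turns -61.6 kcal/mol into -64.2 kcal/mol (less 2.6 kcal/mol), against -64.9 kcal/mol at ωB97M-V/def2-TZVP, a gap of 0.7 kcal/mol, inside the margin; a step beyond the span's end nearer the median can still lie inside the margin, which is the span's longer side.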